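Notes to self on the loss of dihydrogen from the N-methyl group. What the forecaster could see: the two drawn sides, the list of changing bonds, and the level and medium that were asked about. What it could not see: any length, any bond order, any energy. Here is the whole step with labels: `[H]/N=C(\C)[N:7](O)[CH3:4]>>[H]/N=C(C)/[N+:7](O)=[C-:4]/[H].[H][H]`.

Reading the drawing myself. In the reactant `[H]/N=C(\C)[N:7](O)[CH3:4]`, C4 is the methyl carbon on N7, and N7 also carries the hydroxyl group and the amidine carbon. H4a and H4b both sit on C4. Between the two sides C4-H4a breaks, C4-H4b breaks, and H4a-H4b forms. The product `[H]/N=C(C)/[N+:7](O)=[C-:4]/[H]` is drawn with a formal negative charge on C4, a formal positive charge on N7 and a double bond between them; the other product is `[H][H]`. The reacting atoms C4, H4a and H4b make a ring of three atoms at the transition state.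

Now the forecast. The forecaster reasoned that two strong bonds from carbon to hydrogen are traded for a single bond between the hydrogens, and that the carbon left over is divalent. It reasoned that the lone pair on N7 would help that carbon. The forecaster thought this help would be weakened, because the hydroxyl group and the amidine carbon should compete for the same lone pair, a mistake in the case of the hydroxyl group, which withdraws inductively but is not a π acceptor. The products were therefore expected to lie very high above the reactant. For the reverse reaction, the forecaster assumed that putting such a carbon back into dihydrogen would cost something as well. The forward barrier was expected to be the two contributions stacked on each other. The forecaster concluded that the transition state should be late, with the hydrogen molecule expected to be almost made. On shape, the forecaster pictured the dihydrogen unit lying side-on to the carbon, so that one hydrogen would stay closer than the other. It thought nothing in the structures would tell which named hydrogen is the near one. The forecaster assumed H4a would be the distant hydrogen and H4b the close one.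

The saddle point and the energies are the RGD1 data set's: electronic energies at B3LYP-D3/TZVP in the gas phase, each side as the set optimised it, each molecule on its own. The set assigned the saddle point to this reaction with a trained classifier and reports no path followed from it at a DFT level. Bond orders (Wiberg, IAO basis) and IAO charges are ours, at B3LYP-D3(BJ)/def2-SVP on the set's geometries.

Geometry comes before energies. In the three-atom ring the optimised saddle point has H4a-H4b measuring 0.92 Å at the transition state. Next to it, the carbon-hydrogen contact to H4a appears as C4-H4a measuring 1.28 Å. On that distance, the forecast of 1.70 Å for C4-H4a came out 0.42 Å too long. The other hydrogen gives C4-H4b measuring 1.73 Å. The forecast of 1.30 Å for C4-H4b came out 0.43 Å too short. The bond orders of the same two contacts, worth keeping beside the lengths: the bond order of C4-H4b at the transition state, 0.43, is smaller than that of C4-H4a, 0.53. The bond to nitrogen shows a bond order of 1.35 for C4-N7 at the transition state.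

How far has each changing bond come, as a share of its own change? For the new bond, H4a-H4b has made 42% of its change in bond order. For the two contacts to carbon, C4-H4a has made 44% of its change in bond order, and C4-H4b has made 54% of its change in bond order. Averaged, the three forming and breaking bonds have made 47% of their change in bond order on average. About the position of the saddle point: the blind forecast that the transition state would be late does not hold: the saddle point is central.

Energies to finish. The calculation finds a reaction energy that comes to 68.0 kcal/mol. For the way back there is a reverse barrier above the separate products that comes to 10.3 kcal/mol. The forward climb comes out as a barrier of 78.3 kcal/mol above the reactant. Set against that number, the blind forecast of 96.0 kcal/mol for the barrier came out 17.7 kcal/mol too high.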